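In `CC(C)(C)[NH2+:4][BH3-:3]`, N4 carries a tert-butyl group, H4 and one further hydrogen, and it is bonded to B3, which carries H3 and two further hydrogens; the drawing gives N4 a positive and B3 a negative formal charge. In `C[N:9]=[CH2:6]`, N9 bears a methyl group and is doubly bonded to C6, a methylene end. The reaction as drawn is `CC(C)(C)[NH2+:4][BH3-:3].C[N:9]=[CH2:6]>>CC(C)(C)[NH:4][BH2:3].C[NH:9][CH3:6]`. The step drawn here, read from left to right, is a transfer of two hydrogens from an amine borane to an imine. H4 passes from N4 to N9, and H3 passes from B3 to C6: the bonds H4-N4 and B3-H3 break, the bonds H4-N9 and H3-C6 form, and C6-N9 drops to a single bond. New in the products are these two bonds: N9 now bears the former H4, C6 now bears the former H3 as its third hydrogen, and N4 and B3 carry no formal charge. The two barriers told here count from the separated molecules; in this class two molecules meet at the saddle point; all at B3LYP-D3(BJ)/def2-SVP in the gas phase, the geometries and harmonic frequencies too. Zero-point energy is what a molecule's vibrations keep at absolute zero; a barrier takes in its change from starting point to saddle point. This step shows 4.6 kcal/mol as electronic barrier and 3.2 kcal/mol with zero-point energy, hence a correction of -1.4 kcal/mol. With 113 of the class's steps counted the median correction is -1.4 kcal/mol; four in five range from -1.9 kcal/mol to -0.8 kcal/mol; the step told here lies inside that range. On a further step of the class take 1.4 kcal/mol off the electronic barrier and keep a margin of 0.6 kcal/mol: that held in at least four of five counted steps. Here: 3.2 kcal/mol with the median correction, 3.2 kcal/mol by the calculation: 0.0 kcal/mol apart, inside the margin. With the geometries unchanged, a better level, ωB97M-V/def2-TZVP, gives this step an electronic barrier of 12.5 kcal/mol.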